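The ring of reacting atoms at the saddle point of `CC1C[C:7](C)(N)[CH:9]1[OH:3]>>CC(C[CH:7](C)N)[CH:9]=[O:3]` has four members: C7, C9, O3 and H3. A carbon-hydrogen bond forms, a carbon-carbon bond breaks, a hydrogen-oxygen bond breaks and a carbon-oxygen single bond becomes a double bond: this pattern the step shares with the other members of its class, steps that start from one molecule, all from two public data sets, all recomputed at one level. For the class it counts which bonds change and which of them share an atom, nothing else in the molecule; no member has more than 10 non-hydrogen atoms. The reactant is a substituted cyclobutanol, a carbocycle of four carbon atoms. One of these ring carbons, C9, bears a single hydrogen and a hydroxyl group, whose oxygen is O3 and whose hydrogen is H3. Its ring neighbour C7 is a quaternary carbon that carries an amino group and a methyl group. The other ring neighbour of C9 is a methine carbon with a methyl group of its own, and a methylene carbon links that methine carbon to C7. The ring bond C7-C9 breaks, and the four-membered carbocycle opens. O3-H3 breaks as well, and C7-H3 forms, placing H3 on C7. C9-O3 rises to a double bond. The product is an open-chain amino aldehyde: C9 is now the aldehyde carbon, and C7 bears a new hydrogen beside its amino and methyl groups. In this class one molecule passes through the saddle point; its barriers here are measured from the minimum at the reactant end of the path, at B3LYP-D3(BJ)/def2-SVP, gas phase, on that level's own geometries and harmonic frequencies. A barrier with zero-point energy is the electronic barrier plus the change in the energy that vibrations retain at absolute zero. This step's barrier: 75.5 kcal/mol in electronic energy, 71.3 kcal/mol with zero-point energy; the correction is -4.2 kcal/mol. Over 191 counted steps of the class: a median correction of -4.9 kcal/mol, -5.7 kcal/mol to -3.9 kcal/mol for four in five; this step's correction lies inside that range. The rule to carry over: electronic barrier less 4.9 kcal/mol gives the barrier with zero-point energy, within 1.0 kcal/mol for at least four in five counted steps. Here: 70.6 kcal/mol with the median correction, 71.3 kcal/mol by the calculation: 0.7 kcal/mol apart, inside the margin.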